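`Fc1ccccc1Cn1cc([C:5](C2CC2)=[O:2])c2ccccc21.[MnH:4]<-1<-2(<-[C-]#[O+])(<-[C-]#[O+])<-[P:7](C)(CC[NH:3]1CC[P:1]2(C)C)C`

Take the ketone first: C5 carries O2, a cyclopropyl ring and the indole ring, whose nitrogen bears a fluorobenzyl group. How steep is the climb when a manganese hydride pincer complex hands its hydride to C5? Here is the step, with the fluorobenzyl indolyl cyclopropyl ketone and its manganese hydride partner:

`Fc1ccccc1Cn1cc([C:5](C2CC2)=[O:2])c2ccccc21.[MnH:4]<-1<-2(<-[C-]#[O+])(<-[C-]#[O+])<-[P:7](C)(CC[NH:3]1CC[P:1]2(C)C)C>>[Mn+:4]<-1<-2(<-[C-]#[O+])(<-[C-]#[O+])<-[NH:3](CC[P:7]1(C)C)CC[P:1]2(C)C.Fc1ccccc1Cn1cc([C@@H:5](C2CC2)[O-:2])c2ccccc21`

What happens here is a hydride transfer from manganese to a carbonyl carbon, which gives an ion pair. As the drawing has it, C5-H4 forms while Mn4-H4 breaks. A neural network potential named OrbMol v2 provided both geometries and energies. In the starting complex Mn4 holds two carbon monoxide ligands and an amine pincer with two dimethylphosphino arms. On the metal side, H4 sits on Mn4 and H3 sits on N3, the amine nitrogen of the pincer. The two drawn molecules make up a single complex at the start. All three points were treated as singlets.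

The forecaster saw the drawing, the kind of step, the method and a note on the starting form, and no number. The forecaster judged H4 to be strongly hydridic, with two phosphine arms and the amine pushing electron density onto the metal and only two carbon monoxide ligands drawing it back. It reasoned that Mn4 could tolerate losing H4, ending as a five-coordinate cation with an open site. It judged the ketone a poor acceptor, as the indole ring fed the carbonyl like a vinylogous amide and the cyclopropyl group donated as well, and it expected a barrier above that of a simple ketone and a late saddle point. The forecaster counted H3 as the main help, reasoning that it would steady the growing negative charge on O2 in the transition state and in the product. It noted that the methyl groups on phosphorus left the approach open, while the ketone's substituents limited the geometry somewhat. It weighed the cost of separating charge in the gas phase against the tight contact of the pair and expected a moderately uphill step. From the late saddle point it reasoned that Mn4-H4 would stretch well past its usual length while C5-H4 closed.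

Here is what the calculation found. C5-H4 is 1.60 Å at the saddle, and on C5-H4 in the transition structure the forecaster named 1.50 Å, which is 0.10 Å too short. Mn4-H4 is 1.72 Å at the saddle, and on Mn4-H4 at the saddle the forecaster gave 1.78 Å, which is 0.06 Å too long. At the transition state O2···H3 stands at 1.76 Å. N3-H3 is 1.03 Å in the transition structure. At the saddle point O2-C5 measures 1.26 Å. The angle Mn4-H4-C5 measures 149° at the saddle. Mn4-N3 is 2.13 Å in the transition state, and Mn4-P1 is 2.28 Å at the transition state. Mn4-P7 is 2.24 Å in the transition state. The step ends at an ion pair, in which O2 is held by H3 on N3. At the end H4 still bridges to Mn4, though no bond is drawn. No bond lengths are given for the start and the end, as too few were checked.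

OrbMol v2 aims to copy ωB97M-V/def2-TZVPD; a small network trained at this level on similar steps corrected the electronic energies. Zero-point energy is not part of the electronic energies, while a hydrogen moves in this step. Gas-phase electronic energy is meant, measured from the starting form. This step has a barrier of 12.5 kcal/mol. The start is one located arrangement of the partners, in one conformer, which need not be the lowest. The end lies 9.5 kcal/mol above the start. That leaves a barrier of 3.0 kcal/mol for the way back. On the barrier the forecaster said 18.0 kcal/mol, which is 5.5 kcal/mol too high, and on the end minus the start the forecaster said 8.0 kcal/mol, which is 1.5 kcal/mol too low.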